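`C[C:7]#[N+:6][O-:4].O=C/[CH:9]=[CH:1]/C(F)(F)F>>C[C:7]1=[N:6][O:4][C@H:9](C=O)[C@H:1]1C(F)(F)F`

`C[C:7]#[N+:6][O-:4].CO/[CH:1]=[CH:9]/C=O>>CO[C@H:1]1[C:7](C)=[N:6][O:4][C@@H:9]1C=O`

The two reactions drawn here belong to one class: read from left to right, each is a 1,3-dipolar cycloaddition of a nitrile oxide to an alkene.

One group separates the two drawings: the trifluoromethyl member has a trifluoromethyl group on C1, and the methoxy member has a methoxy group on that same carbon, attached through its oxygen. Everything else is common to both. The nitrile oxide is a short chain, C7, N6 and O4, with a methyl group on C7, a positive charge drawn on N6 and a negative charge on O4. Its partner is a small aldehyde: C1 and C9 share the double bond, and the formyl group sits on C9. Two bonds form, C7-C1 and O4-C9, and no bond breaks as drawn. C1-C9 drops to a single bond. C7-N6, drawn as a triple bond in the nitrile oxide, is a double bond in the product. The changed group therefore sits directly on a reacting atom, the carbon that takes the new bond from C7. Each product is a neutral ring of five atoms, C7, N6, O4, C9 and C1, with the formyl group on C9 and the methyl group on C7.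

At 1.0 kcal/mol or less a gap counts as too close to call; electronic energy and the gas phase hold for every barrier here; no structure is optimised anew for either level: the geometries are those of B3LYP-D3(BJ)/def2-SVP; the zero of both barriers is the separated molecules.

The barriers at B3LYP-D3(BJ)/def2-SVP are 3.0 kcal/mol for the trifluoromethyl member and 12.1 kcal/mol for the methoxy member; the trifluoromethyl member's is the lower by 9.1 kcal/mol.

At B3LYP-D3(BJ)/def2-TZVP, the trifluoromethyl member has a barrier of 7.6 kcal/mol and the methoxy member one of 16.1 kcal/mol; the gap is 8.5 kcal/mol, and the lower barrier is the trifluoromethyl member's.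

Set against B3LYP-D3(BJ)/def2-SVP, B3LYP-D3(BJ)/def2-TZVP moves the trifluoromethyl member's barrier by +4.6 kcal/mol and the methoxy member's by +4.0 kcal/mol; with its sign, as the methoxy member's barrier less the trifluoromethyl member's, the gap reads +9.1 kcal/mol and then +8.5 kcal/mol: a move of 0.6 kcal/mol.

For the 781 pairs counted in this class, which 884 reactions make up, barriers move by 2.8 kcal/mol in the median, gaps by 0.3 kcal/mol, each taken without its sign; in eight of ten pairs the gap moves by 0.7 kcal/mol at most; the order that is called at B3LYP-D3(BJ)/def2-SVP, in 445 pairs, stands at B3LYP-D3(BJ)/def2-TZVP in 378, is turned round in none and is too close to call in 67; the count holds this pair too.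

As for a further pair of this class, the gap at B3LYP-D3(BJ)/def2-TZVP is estimated as the gap at B3LYP-D3(BJ)/def2-SVP, plus or minus 0.7 kcal/mol in eight cases of ten; the barriers themselves move at least twice as far: 2.8 kcal/mol in the median against 0.3 kcal/mol; what is counted is how the change of level carries through a pair, not the error of either level.

This pair's own move of the gap, 0.6 kcal/mol, lies within the 0.7 kcal/mol of eight in ten; and the order stands: the lower barrier is the trifluoromethyl member's at B3LYP-D3(BJ)/def2-SVP and at B3LYP-D3(BJ)/def2-TZVP.

How often such an estimate holds was counted on some computed cases of the class; for further cases it may hold less often.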